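`CCC(=O)[N-:5][N+:3](C)=[CH2:2].CC[C:7]#[CH:6]>>CCC(=O)[N:5]1[N:3](C)[CH2:2][C:7](CC)=[CH:6]1`

`CCC(=O)[N-:5][N+:3](C)=[CH2:2].COC[C:7]#[CH:6]>>CCC(=O)[N:5]1[N:3](C)[CH2:2][C:7](COC)=[CH:6]1`

The pair shown is made of two reactions of a single class: each time, from left to right as drawn, a 1,3-dipolar cycloaddition of an azomethine imine to an alkyne.

One group is exchanged between the two reactions: the alkyne of the ethyl member bears an ethyl group on C7, and the alkyne of the methoxymethyl member bears a methoxymethyl group there. The left-hand side of each member holds two molecules. One is the azomethine imine: C2 is a methylene end doubly bonded to N3, N3 bears a methyl group and a formal positive charge, and N5 bears a propanoyl group and a formal negative charge. The other is the terminal alkyne, with C6 as its hydrogen-bearing end, triply bonded to C7. The right-hand side of each member is one molecule, a five-membered ring of N5, N3, C2, C7 and C6, and the formal charges are gone. Two bonds form, C2-C7 and N5-C6. C2-N3 drops to a single bond, and C7-C6, triple on the left, is double on the right. On both sides the exchanged group stands directly on C7, an atom whose bonds change: on the left on an alkyne carbon, on the right on the ring carbon that holds the new bond to C2.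

A difference of 1.0 kcal/mol or less is too close to call; above that, the lower reaction energy is the more negative or less positive one; one definition serves both members: right-hand side less left-hand side, taken between the separate, relaxed molecules of the two sides; reactants and products keep the structures optimised at B3LYP-D3(BJ)/def2-SVP, at whichever level their energy is computed; gas phase and electronic energy are common to the four reaction energies. At B3LYP-D3(BJ)/def2-SVP the reaction energy of the ethyl member is -64.3 kcal/mol and that of the methoxymethyl member -66.6 kcal/mol: a difference of 2.3 kcal/mol, and the methoxymethyl member lies lower. The ethyl member has a reaction energy of -56.1 kcal/mol at B3LYP-D3(BJ)/def2-TZVP, the methoxymethyl member one of -58.5 kcal/mol, so that the methoxymethyl member lies 2.4 kcal/mol lower. The difference, the methoxymethyl member's reaction energy less the ethyl member's, is what a formal exchange would cost or give: the methoxymethyl member's reaction forwards together with the ethyl member's backwards. The step from B3LYP-D3(BJ)/def2-SVP to B3LYP-D3(BJ)/def2-TZVP changes the reaction energy of the ethyl member by +8.2 kcal/mol and that of the methoxymethyl member by +8.1 kcal/mol: the difference goes from -2.3 kcal/mol to -2.4 kcal/mol, a change of 0.1 kcal/mol. The count for this class covers 263 pairs built from 257 reactions: a reaction energy shifts by 9.1 kcal/mol in the median, a difference by 0.4 kcal/mol (sizes only); eight in ten differences change by 0.8 kcal/mol at most; 197 pairs can be ranked at B3LYP-D3(BJ)/def2-SVP, and at B3LYP-D3(BJ)/def2-TZVP the ranking is unchanged in 189, reversed in none and lost, as too close, in 8; this pair was itself counted for the class. On a further pair from this class, take the difference as it stands at B3LYP-D3(BJ)/def2-SVP and use that value at B3LYP-D3(BJ)/def2-TZVP: eight pairs out of ten stay within 0.8 kcal/mol; of the 197 ranked pairs the ranking survives in 189; one reaction energy alone shifts by 9.1 kcal/mol in the median, at least double the 0.4 kcal/mol of a difference; the counts compare one setting with the other and give no verdict on either level. For this pair the rule is off by 0.1 kcal/mol, a miss within the 0.8 kcal/mol that covers eight pairs in ten; and the methoxymethyl member keeps the lower reaction energy from B3LYP-D3(BJ)/def2-SVP to B3LYP-D3(BJ)/def2-TZVP.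

How often such an estimate holds was counted on some computed cases of the class; for further cases it may hold less often.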